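Which bonds have to be made and broken can be read from the labels of the reaction `[CH3:7][OH:9].C1CC([C:5](C2CC2)=[O:2])C1>>[CH2:7]=[O:9].C1CC([C@H:5](C2CC2)[OH:2])C1`. As drawn, from left to right, this step is an uncatalysed transfer of two hydrogens from an alcohol to a carbonyl group. The alcohol is methanol, `[CH3:7][OH:9]`: its carbon C7 carries three hydrogens, H7 among them, and its oxygen O9 carries H9. The carbonyl partner is the ketone `[O:2]=[C:5](C1CCC1)C1CC1`, whose carbonyl carbon C5 is double-bonded to O2 and bears a cyclobutyl ring and a cyclopropyl ring. Two bonds form and two break, all four of them to hydrogen. H7 passes from carbon to carbon: H7-C7 breaks and H7-C5 forms. H9 passes from oxygen to oxygen: O9-H9 breaks and H9-O2 forms. C7-O9 rises to a double bond, and C5-O2 drops to a single bond. The products are formaldehyde, `[CH2:7]=[O:9]`, in which C7 now bears two hydrogens and a double bond to O9, and the secondary alcohol `[OH:2][C@H:5](C1CCC1)C1CC1`, in which C5 now bears the former H7 and O2 bears the former H9. In this class two molecules meet at the saddle point; its barriers here are measured from the separated molecules, at B3LYP-D3(BJ)/def2-SVP, gas phase, on that level's own geometries and harmonic frequencies. Vibrations keep half a quantum each even at absolute zero: the zero-point energy; its change on the way to the saddle point goes into the barrier. This step's barrier goes from 24.1 kcal/mol in electronic energy to 21.6 kcal/mol with zero-point energy: by -2.5 kcal/mol. 131 steps of the class are counted: their median correction is -2.4 kcal/mol, and four of five run from -2.9 kcal/mol to -2.0 kcal/mol; this step's correction lies inside that range. To estimate a further step of this class, take 2.4 kcal/mol off its electronic barrier and expect to be within 0.5 kcal/mol, as for at least four in five counted steps. On this step the rule predicts 21.7 kcal/mol, the calculation finds 21.6 kcal/mol, 0.1 kcal/mol away, inside the margin. This step's electronic barrier is better taken from ωB97M-V/def2-TZVP, which on the same geometries gives 32.9 kcal/mol.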